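The bonds to be made and broken are read off the drawn reaction, `C1N[CH2:9][C@H:1]([OH:4])[C:2]1=[O:7]>>C1N[CH2:9][C:2]1([OH:7])[CH:1]=[O:4]`: C9-C2 and O7-H4 form, C1-C9 and O4-H4 break. Sorted by what happens to the bonds, this step stands with steps that start from one molecule, from two public data sets, recomputed at one level, in which likewise a carbon-carbon bond forms, a hydrogen-oxygen bond forms, a carbon-carbon bond breaks, a hydrogen-oxygen bond breaks, a carbon-oxygen single bond becomes a double bond and a carbon-oxygen double bond becomes a single bond. Membership goes by the changing bonds and by which of them share an atom, not by what else the molecule bears; the largest member has 10 non-hydrogen atoms. The reactant is a saturated five-membered ring of four carbons and one nitrogen, and that nitrogen bears a hydrogen. C2 is the ketone carbon of this ring, doubly bonded to O7, and its ring neighbours are C1 and an unlabelled methylene carbon. C1 is a stereocentre: it bears one hydrogen and the hydroxyl group O4-H4, and its other ring neighbour is C9. C9 is a methylene carbon bonded to the ring nitrogen. C2-O7 drops to a single bond and O4-C1 rises to a double bond. At the saddle point the reacting atoms C1, C9, C2, O7, H4 and O4 form a ring of six atoms. The product holds a four-membered ring of three carbons and the nitrogen, closed by the new bond C9-C2. C2 now bears the hydroxyl group O7-H4 and, outside the ring, C1 as a formyl group, with O4 as its carbonyl oxygen. B3LYP-D3(BJ)/def2-SVP, gas phase, for energies, geometries and harmonic frequencies alike; in this class one molecule passes through the saddle point, and both barriers count from the minimum at the reactant end of the path. A barrier with zero-point energy is the electronic barrier plus the change in the energy that vibrations retain at absolute zero. -2.6 kcal/mol: that is the correction of this step, whose barrier is 50.8 kcal/mol in electronic energy and 48.2 kcal/mol with zero-point energy. Four in five of 162 counted steps of the class show a correction from -4.6 kcal/mol to -2.2 kcal/mol, median -3.3 kcal/mol; this step's correction lies inside that range. Taking 3.3 kcal/mol off the electronic barrier of each of these steps gave the one with zero-point energy to within 1.3 kcal/mol in at least four cases in five: the margin to keep. On this step the rule predicts 47.5 kcal/mol, the calculation finds 48.2 kcal/mol, 0.7 kcal/mol away, inside the margin.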